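`C[C:7](=C(N)N)[C:8]#[CH:2]`

Three atoms make the ring that is closing at the saddle point: C7, C8 and C2. I start from them. The whole step is `C[C:7](=C(N)N)[C:8]#[CH:2]>>C[C@:7]1(C(N)=[NH2+])[CH:2]=[C-:8]1`.

I read the reactant `C[C:7](=C(N)N)[C:8]#[CH:2]`. C7 carries a methyl group. C7 is also doubly bonded to a carbon that holds two amino groups. C7 is singly bonded to C8. C8 and C2 share the triple bond, and C2 is the end that carries the hydrogen.

Now the product `C[C@:7]1(C(N)=[NH2+])[CH:2]=[C-:8]1`. C7 has four carbon neighbours there: the methyl group, the carbon with the two nitrogens, C8 and C2. C7-C2 forms. That closes C7, C8 and C2 into a cycle. C8-C2 is drawn triple on the left and double on the right. The bond from C7 to the carbon with the two nitrogens goes from double to single. C8 takes a formal negative charge. One nitrogen takes a formal positive charge and is now drawn doubly bonded to its carbon. No atom leaves, no atom arrives. One molecule in, one molecule out.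

So I commit to this: one new bond, one ring closure, formal charges drawn apart.

How high is the climb? How much energy separates the two ends? And how much does each answer move when the level changes while the geometries stay as they were optimised? I need a convention now: the level is B3LYP-D3(BJ)/def2-SVP in the gas phase and the energies are given in electronic energy, unless something else is named; a barrier is counted from the minimum at the reactant end of the path.

For the climb at the geometry's own level the calculation gives a barrier of 58.2 kcal/mol in electronic energy above the minimum at the reactant end of the path at B3LYP-D3(BJ)/def2-SVP in the gas phase. For the two ends it gives a reaction energy of 41.4 kcal/mol in electronic energy between the minima at the two ends of the path at B3LYP-D3(BJ)/def2-SVP in the gas phase.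

I go to the level whose name differs only by the missing dispersion term. The calculation gives a barrier of 58.6 kcal/mol in electronic energy above the minimum at the reactant end of the path at B3LYP/def2-SVP//B3LYP-D3(BJ)/def2-SVP in the gas phase. Against my starting number, in electronic energy in the gas phase, the change from B3LYP-D3(BJ)/def2-SVP to B3LYP/def2-SVP//B3LYP-D3(BJ)/def2-SVP moves the barrier, counted from the minimum at the reactant end of the path, by 0.4 kcal/mol, which counts as about the same. Between the ends it gives a reaction energy of 42.0 kcal/mol in electronic energy between the minima at the two ends of the path at B3LYP/def2-SVP//B3LYP-D3(BJ)/def2-SVP in the gas phase.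

Next name on my list. Here the calculation gives a barrier of 57.6 kcal/mol in electronic energy above the minimum at the reactant end of the path at M06-2X/def2-TZVP//B3LYP-D3(BJ)/def2-SVP in the gas phase. As for the shift, in electronic energy in the gas phase, the change from B3LYP-D3(BJ)/def2-SVP to M06-2X/def2-TZVP//B3LYP-D3(BJ)/def2-SVP moves the barrier, counted from the minimum at the reactant end of the path, by 0.6 kcal/mol, which counts as about the same. For the ends I get a reaction energy of 39.6 kcal/mol in electronic energy between the minima at the two ends of the path at M06-2X/def2-TZVP//B3LYP-D3(BJ)/def2-SVP in the gas phase.

One level is left. The calculation gives a barrier of 55.8 kcal/mol in electronic energy above the minimum at the reactant end of the path at ωB97M-V/def2-TZVP//B3LYP-D3(BJ)/def2-SVP in the gas phase. For the ends it gives a reaction energy of 38.5 kcal/mol in electronic energy between the minima at the two ends of the path at ωB97M-V/def2-TZVP//B3LYP-D3(BJ)/def2-SVP in the gas phase. As for the shift, in electronic energy in the gas phase, the change from B3LYP-D3(BJ)/def2-SVP to ωB97M-V/def2-TZVP//B3LYP-D3(BJ)/def2-SVP lowers the barrier, counted from the minimum at the reactant end of the path, by 2.4 kcal/mol.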